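Bonds to make and break in `O=[C:2]1[CH2:1][C:3](c2c(F)c(F)c(F)c(F)c2F)=[CH:9][CH2:8][O:6]1>>O=[C:2]=[O:6].Fc1c(F)c(F)c([C:3](=[CH2:1])[CH:9]=[CH2:8])c(F)c1F`: two break, C1-C2 and C8-O6, and none forms, so everything else is a change of bond order among atoms already joined. Walk round the reactant, `O=[C:2]1[CH2:1][C:3](c2c(F)c(F)c(F)c(F)c2F)=[CH:9][CH2:8][O:6]1`, a six-membered lactone. C2 carries the carbonyl oxygen and is bonded to O6 and to C1. C1 is a methylene joined to C3. C3 bears the pentafluorophenyl ring and is double-bonded to C9. C9 carries one hydrogen and is joined to C8. C8 is a methylene bonded to O6, the ring oxygen. Cut at those two bonds, the ring comes apart into a one-carbon fragment and a four-carbon fragment. The one-carbon fragment is C2 with its two oxygens: O6-C2 rises to a double bond, and that gives carbon dioxide, `O=C=O`. The four-carbon fragment runs C1, C3, C9, C8. There C1-C3 rises to a double bond, C9-C8 rises to a double bond, and C3-C9 drops to a single bond, which gives the diene `[CH2:8]=[CH:9][C:3](=[CH2:1])c1c(F)c(F)c(F)c(F)c1F`. C3 keeps the pentafluorophenyl ring, and none of these bonds lies inside that ring. Every hydrogen stays on its carbon: C1 and C8 carry two each and C9 carries one, on both sides of the arrow. So one ring gives two molecules. How high is the barrier to that?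

Energies are electronic, at B3LYP-D3(BJ)/def2-SVP; the barrier is counted from the minimum at the reactant end of the path; each number in a solvent rests on single points at the gas-phase geometries and is set against the gas phase; 0.5 kcal/mol or less counts as about the same. For this split of the ring the calculation finds a barrier of 40.4 kcal/mol in the gas phase. C1 and C8, the carbons that part from the one-carbon fragment, become the two ends of the diene. In the conductor-like model acetonitrile lowers the barrier by 2.6 kcal/mol and toluene lowers it by 1.3 kcal/mol. In SMD acetonitrile lowers the barrier by 2.1 kcal/mol and toluene lowers it by 0.7 kcal/mol. The two continuum models part most for toluene: SMD gives a barrier 0.6 kcal/mol higher than the conductor-like model. Charges are IAO charges. The labelled atoms are C1, C2, C3, C8, C9 and O6, the atoms of the lactone ring as drawn; at them C1-C2 and C8-O6 break, C1-C3, C9-C8 and O6-C2 rise to double bonds, and C3-C9 drops to a single bond. The labelled atoms bear 0.27 e more charge, whatever its sign, at the transition state than at the reactant end of the path. Of every 100 steps computed alike whose labelled atoms bear over 0.10 e more charge, signs aside, at the transition state, acetonitrile in the conductor-like model lowers the barrier in 64, leaves it about the same in 20 and raises it in 16: this step is one of the 64 with the lower barrier; in SMD acetonitrile lowers this step's barrier.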